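Study notes, reactant end of the path, with both partners still as drawn: `C/[N+:8]([O-:3])=[CH:4]/c1cccc(C#N)c1.FC(F)(F)[C:2]#[C:9]C(F)(F)F>>C[N:8]1[O:3][C:9](C(F)(F)F)=[C:2](C(F)(F)F)[C@H:4]1c1cccc(C#N)c1`

As drawn, from left to right, this step is a 1,3-dipolar cycloaddition of a nitrone to an alkyne.

Reading the left side: N8 carries the methyl group, is bonded to O3 and is double-bonded to C4. N8 bears the formal positive charge and O3 the formal negative one. C4 holds one hydrogen and the aryl ring with its cyano group. In the alkyne, C2 and C9 each carry a trifluoromethyl group, and the two ends look identical as drawn. Only the labels tell them apart: C2 is the carbon that ends up on C4, and C9 is the one that ends up on O3.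

Now the right side. N8, O3, C9, C2 and C4 make a five-membered ring, and no formal charges remain. Two bonds form, C4-C2 and O3-C9. C4-N8 drops to a single bond. C2-C9 is drawn triple on the left and double on the right. C4 is now a stereocentre, bonded to N8, C2, the aryl ring and its hydrogen. The methyl group, the cyano group and both trifluoromethyl groups are drawn alike on the two sides.

Conventions, to keep straight when I reread this. Unless something else is named, an energy here is an electronic energy at B3LYP-D3(BJ)/def2-SVP in the gas phase and a barrier is counted from the complex of the two partners. Also, charges are IAO charges and bond orders are Wiberg bond orders in the IAO basis.

Watch C4-C2 and O3-C9. 3% of the way along the stretch of the path in which the bonds change, the electronic energy at B3LYP-D3(BJ)/def2-SVP in the gas phase lies 5.5 kcal/mol above the complex of the two partners; C4-C2 measures 2.77 Å (bond order 0.05), O3-C9 measures 2.41 Å (0.09).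

The path runs in one stage.

Where does the transition state lie? 48% of the stretch of the path in which the bonds change lies before the transition state.

How high is the barrier? The calculation gives an 11.5 kcal/mol barrier at B3LYP-D3(BJ)/def2-SVP in the gas phase, in electronic energy, above the complex of the two partners. Right beside it stands a 12.3 kcal/mol barrier at ωB97M-V/def2-TZVP//B3LYP-D3(BJ)/def2-SVP in the gas phase, in electronic energy, above the complex of the two partners.

How far have the bond changes come at that saddle point? Judged by how far the bond changes have come at the transition state, 31% on average (under 40% early, over 60% late), the transition state is early; the per cent of the stretch says where it lies on the way, which is another measure.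

What do C4-C2 and O3-C9 look like on the product side of the transition state? 76% of the way along the stretch of the path in which the bonds change, the electronic energy at B3LYP-D3(BJ)/def2-SVP in the gas phase lies 1.9 kcal/mol below the complex of the two partners; C4-C2 measures 1.91 Å (bond order 0.69), O3-C9 measures 1.63 Å (0.79).

Worth noting: the point at 76% of that stretch is not the path's end: its energy stands 38.9 kcal/mol above the minimum at the product end of the path. For the step as a whole, the calculation has a -40.8 kcal/mol reaction energy at B3LYP-D3(BJ)/def2-SVP in the gas phase, in electronic energy, between the minima at the two ends of the path.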